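`[H]/[N:5]=[C:2](\N)C[C:4](=O)[NH:8]N`

I start with the ring in which the bonds change. It has four atoms: C2, N5, N8 and C4. I find them in the starting structure, `[H]/[N:5]=[C:2](\N)C[C:4](=O)[NH:8]N`. C2 carries an amino group, it is doubly bonded to N5, and it is joined to a methylene group. That methylene group leads on to C4, the carbonyl carbon. C4 holds N8, and N8 carries the terminal amino group.

Now I draw the change. C4-C2 forms. With the methylene group between C2 and C4, that closes a ring of three carbons, and C4 keeps its oxygen. N8-N5 forms, and that gives a chain of three nitrogen atoms hanging from C2. N8-C4 breaks. C2-N5 drops to a single bond. I count two bonds made, one broken, one reduced in order.

Is there a fork? The bonds are identical on both routes. They go by the names path 1 and path 2. Path 1 ends at `N[NH:8][NH:5][C:2]1(N)C[C:4]1=O`. Path 2 ends at `N[NH:8][NH:5][C@@:2]1(N)C[C:4]1=O`, the same connectivity drawn with a stereo mark at C2. The two paths are one and the same reaction, and that reaction gives both enantiomers. Any gap between the paths' numbers comes only from the shapes of the structures computed, not from the stereo mark drawn.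

My questions are these. Which of the changing bonds has come furthest at each transition state? Where along the path does each transition state lie? How high is each barrier? Is there a winner?

I take the bonds first. A word on the measure: the bond orders are of Wiberg's kind, in the IAO basis, at B3LYP-D3(BJ)/def2-SVP. On path 1 I begin with the two new bonds, and C4-C2 and N8-N5 are about equally far along at the transition state of path 1. Next I set the ring-closing bond against the breaking one: at the transition state of path 1, C4-C2 is further along than N8-C4.

I turn to path 2. C4-C2 and N8-N5 are about equally far along at the transition state of path 2. Then, at the transition state of path 2, N8-C4 is less advanced than C4-C2.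

How do the two saddle points look side by side? The calculation finds that the two paths are about the same in the C4-C2 distance, the N8-N5 distance, the N8-C4 distance, the share of its change in bond order that C4-C2 has made, the share of its change in bond order that N8-N5 has made and the share of its change in bond order that N8-C4 has made, all at the transition state. As for the position along the path, the transition state is central in both paths.

Now I need energies. The convention comes once: what follows is electronic energy at ωB97M-V/def2-TZVP on geometries from B3LYP-D3(BJ)/def2-SVP in the gas phase wherever nothing else is named, with each barrier counted from the minimum at the reactant end of the path.

How high is the climb? The calculation finds that the barrier in electronic energy above the minimum at the reactant end of the path at ωB97M-V/def2-TZVP//B3LYP-D3(BJ)/def2-SVP in the gas phase on path 1, 118.2 kcal/mol, and that on path 2, 118.2 kcal/mol, are about the same.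

I move on to the other end of each path. What does the product side cost? For path 1 the calculation gives a reaction energy of 81.3 kcal/mol in electronic energy between the minima at the two ends of the path at ωB97M-V/def2-TZVP//B3LYP-D3(BJ)/def2-SVP in the gas phase on path 1. For path 2 it gives a reaction energy of 81.4 kcal/mol in electronic energy between the minima at the two ends of the path at ωB97M-V/def2-TZVP//B3LYP-D3(BJ)/def2-SVP in the gas phase on path 2. Side by side, according to the calculation, the reaction energy in electronic energy between the minima at the two ends of the path at ωB97M-V/def2-TZVP//B3LYP-D3(BJ)/def2-SVP in the gas phase on path 1, 81.3 kcal/mol, and that on path 2, 81.4 kcal/mol, are about the same.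

I also want the climb at the level of the geometries. For path 1 the calculation gives a barrier of 117.5 kcal/mol in electronic energy above the minimum at the reactant end of the path at B3LYP-D3(BJ)/def2-SVP in the gas phase on path 1. For path 2 it gives a barrier of 117.5 kcal/mol in electronic energy above the minimum at the reactant end of the path at B3LYP-D3(BJ)/def2-SVP in the gas phase on path 2.

The gap is next. By the calculation, the barrier in electronic energy above the minimum at the reactant end of the path at ωB97M-V/def2-TZVP//B3LYP-D3(BJ)/def2-SVP in the gas phase of path 2 and that of path 1 lie 0.0 kcal/mol apart, which counts as about the same. Is there a winner, then? On these numbers, path 1 and path 2 lie close together, and since they are the same reaction, there is no winner to name.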